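Start with the bonds that have to be made and broken in `CC[C:5]#[N+:7][CH2-:6].COC[C:1]#[N:8]>>CC[C:5]1=[N:7][CH2:6][N:8]=[C:1]1COC`. The step drawn here, read from left to right, is a 1,3-dipolar cycloaddition of a nitrile ylide to a nitrile. What must you make? Two new bonds: C5-C1 forms, and C6-N8 forms. What must you break? Read the drawing and you find that no bond is lost outright. C1-N8 is drawn as a triple bond on the left of the arrow and as a double bond on the right, so those two atoms stay joined. C6-N7 is drawn as a single bond on both sides of the arrow.

Now the two molecules. On the left stands `[CH2-:6][N+:7]#[C:5]CC`, the nitrile ylide. Read it from its charged end: C6 is a methylene end with a formal negative charge, N7 carries a formal positive charge, and N7 is triple-bonded to C5. What sits on these atoms? C6 bears two hydrogens and no other group. N7 is joined to C6 and C5 and to nothing else. C5 bears an ethyl group.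

Its partner is `COC[C:1]#[N:8]`, the nitrile. N8 is the terminal nitrogen and bears no group. C1 is the carbon of the cyano group, and it bears a methoxymethyl group: next to C1 stands a methylene carbon, and on that carbon an oxygen with its methyl group.

Which end goes where? C5 of the ylide joins C1 of the nitrile, and C6 of the ylide joins N8.

And what comes out? The product, `CC[C:5]1=[N:7][CH2:6][N:8]=[C:1]1COC`, is a five-membered ring of three carbons and two nitrogens, drawn with no formal charges. Walk round it by the labels: C5 is double-bonded to N7, N7 is joined to C6, C6 is joined to N8, N8 is double-bonded to C1, and C1 is joined to C5 by the new bond. The ethyl group stays on C5 and the methoxymethyl group stays on C1, so these two groups stand on neighbouring atoms of the ring. C6, with its two hydrogens, stands between the two ring nitrogens.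

A bond's progress is the share made of its change in Wiberg bond order from end to end of the path; the energies, electronic, in the gas phase, at B3LYP-D3(BJ)/def2-SVP, count from the complex of the two partners. 8.2 kcal/mol is the barrier, -56.6 kcal/mol the reaction energy. The saddle point has C5-C1 at 2.24 Å (bond order 0.28) and C6-N8 at 2.41 Å (bond order 0.21). At the saddle point the two forming bonds have come 24% of their way on the mean; its class, 32 steps computed alike, has a median of 23%, with eight of ten from 18% to 24%: this step lies at the upper edge of that span, within a point of its end. Halved at the median of their reaction energies, -57.0 kcal/mol, these steps show a median of 22% at the saddle points of the more downhill half and of 24% in the other half: in this class the bonds have come less far at the saddle points of the more downhill steps; this step is of the less downhill half. Three classes, computed alike and ordered by their median reaction energies, each with that median and, behind it, the median of how far the bonds have come at its saddle points: this step's own class, 32 steps: -57.0 kcal/mol, 23%; 70 steps of the kind a ring closure of an alpha-diazoimine to a 1,2,3-triazole: -21.4 kcal/mol, 20%; 90 steps of the kind a 1,3-shift of a silyl group from nitrogen to oxygen: +4.7 kcal/mol, 50%. On a next step of this step's class allow for 5 points to either side of the class's median: eight of ten or more of its steps lie within that; less far the more downhill that next step is.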